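How high is the barrier of this step, and what should I allow for on a next step of its kind?

Let us take the groups on the reacting atoms as drawn, in `CC(=O)N(C)c1cccc(-[n:2]2[n:4][n:9][c:1](C)[n:8]2)c1>>CC(=O)N(C)c1cccc([N-:2][N+:8]#[C:1]C)c1.[N:4]#[N:9]`: N2 carries a benzene ring and C1 a methyl group, while N4, N9 and N8 are bare ring atoms. As drawn, from left to right, this step is a loss of dinitrogen from a 2,5-disubstituted tetrazole to a nitrile imine.

The reactant holds a five-membered ring of four nitrogen atoms and one carbon atom. Going round it, N2 is bonded to N4, N4 to N9, N9 to C1, C1 to N8, and N8 to N2. In a drawing with localised bonds, N4-N9 and C1-N8 are the two double bonds of this ring, and the reactant bears no formal charge. The benzene ring has a second substituent, meta to the five-membered ring, with one ring carbon between the two substituted carbons: an amide nitrogen that bears a methyl group and an acetyl group. This amide group is bonded to none of the reacting atoms.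

Two bonds break, both of them in the five-membered ring: C1-N9 and N2-N4. N4 and N9 leave as one unit, dinitrogen, with N4-N9 now a triple bond and nothing else on either atom. The ring is gone, and an open chain remains, running from the benzene ring through N2 and N8 to C1. What is new in it is the triple bond C1-N8, a formal negative charge on N2 and a formal positive charge on N8. The benzene ring and the amide group stand in the product as in the reactant.

Counted from the minimum at the reactant end of the path: electronic energies, gas phase, geometries from B3LYP-D3(BJ)/def2-SVP throughout. The barrier of this step: 38.3 kcal/mol at B3LYP-D3(BJ)/def2-SVP; 35.0 kcal/mol at B3LYP-D3(BJ)/def2-TZVP; the move, -3.3 kcal/mol. The 40 steps of its class computed alike show -3.4 kcal/mol in the median for that change, eight of ten between -3.6 kcal/mol and -3.3 kcal/mol: this step lies at the upper edge of that span. A next step of this class computed alike: its barrier at B3LYP-D3(BJ)/def2-SVP plus the class's median, give or take 0.2 kcal/mol, is what to expect at B3LYP-D3(BJ)/def2-TZVP: it held in eight of ten or more of these steps. Held against this step: the sum, 34.9 kcal/mol, lies 0.1 kcal/mol from the barrier at B3LYP-D3(BJ)/def2-TZVP, 35.0 kcal/mol: inside the allowance.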